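In `CCO[CH2:9]/[CH:8]=[CH:1]\[CH:7]=[CH2:5]>>CCO/[CH:9]=[CH:8]/[CH:1]=[CH:7]\[CH3:5]` the bond to be made is H9-C5 and the bond to be broken is H9-C9. As drawn, from left to right, this step is a [1,5]-sigmatropic hydrogen shift.

What is the reactant? It is an ethyl ether built on a chain of five carbons, read along C9, C8, C1, C7 and C5. C9 is a methylene carbon: it bears the ethoxy oxygen, H9 and a second hydrogen. C8 and C1 share a double bond, drawn cis, with C9 on C8 and C7 on C1 standing on the same side of it. A single bond joins C1 to C7, and C7 and C5 share a second double bond. C5 is a methylene end with two hydrogens.

Where does the hydrogen go? H9 leaves C9 and lands on C5, the carbon at the opposite end of the five-carbon chain. The ethoxy group stays on C9, and no bond to its oxygen changes.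

What happens along the chain between those two carbons? C9-C8 rises to a double bond, C8-C1 drops to a single bond, C1-C7 rises to a double bond, and C7-C5 drops to a single bond.

What does the product bear at its reacting atoms? C9 now holds the ethoxy oxygen and one hydrogen, and the oxygen and C1 stand trans across the new double bond C9-C8. C8 and C5 stand cis across the new double bond C1-C7. C5 is a methyl group that holds the former H9.

Both barriers are electronic energies in the gas phase, counted from the reactant at its lowest located minimum, on geometries from B3LYP-D3(BJ)/def2-SVP. At M06-2X/def2-TZVP this step's barrier is 34.9 kcal/mol, at ωB97M-V/def2-TZVP 34.9 kcal/mol: a move by 0.0 kcal/mol. Among the 502 steps of its class computed alike the median move is +0.2 kcal/mol; between -0.4 kcal/mol and +1.0 kcal/mol lie eight of ten: this step lies inside that span. Between M06-2X/def2-TZVP and ωB97M-V/def2-TZVP the class's median move is small, +0.2 kcal/mol: on a next step of this class computed alike it is the allowance that counts: 0.8 kcal/mol around the barrier at M06-2X/def2-TZVP with the median added, as in eight of ten or more of these steps. For this step the sum is 35.1 kcal/mol and the barrier at ωB97M-V/def2-TZVP 34.9 kcal/mol: 0.2 kcal/mol apart, within the allowance.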